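`C[C:4](=[CH2:2])[C:6](C)(C)[CH:9](N)[CH2:5]O`

A: Start with the bonds. C2-H5 forms, while H5-C5 breaks and C6-C9 breaks. The reactant is `C[C:4](=[CH2:2])[C:6](C)(C)[CH:9](N)[CH2:5]O`, and it splits into `C[C:4]([CH3:2])=[C:6](C)C` and `N/[CH:9]=[CH:5]\O`.

B: And the bonds that stay but change their order?

A: C2-C4 drops to a single bond. C6-C4 rises to a double bond, and C5-C9 rises to a double bond. Follow the atoms round: C2, C4, C6, C9, C5, H5, and back to C2.

B: So at the saddle point the reacting atoms form a ring of six atoms. H5 travels from the carbon that bears the hydroxyl group to the methylene end, and the carbon that bears the amino group lets go of the quaternary carbon. Where were the structures optimised?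

A: At B3LYP-D3(BJ)/def2-SVP, for the saddle point and for the minima on both sides. Every other level is a single point on those structures.

B: Then the open questions. How high is the barrier at the level of the geometries? What do the other levels give for it? What is the reaction energy at each level? And how large is each shift?

A: The convention comes before any energy: energies are given in electronic energy at B3LYP-D3(BJ)/def2-SVP in the gas phase, unless something else is named, and a barrier is counted from the minimum at the reactant end of the path.

B: Good. Now the barriers.

A: For this fragmentation, keeping the structures of the saddle point and of the minima on both sides as B3LYP-D3(BJ)/def2-SVP gave them, the barrier in electronic energy above the minimum at the reactant end of the path in the gas phase is 46.8 kcal/mol at B3LYP-D3(BJ)/def2-SVP, 46.7 kcal/mol at B3LYP/def2-SVP and 56.2 kcal/mol at ωB97M-V/def2-TZVP.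

B: Next the two ends of the path. What separates them at the level of the geometries?

A: The calculation finds a reaction energy in electronic energy between the minima at the two ends of the path at B3LYP-D3(BJ)/def2-SVP in the gas phase that comes to 8.6 kcal/mol.

B: And with the dispersion term left out of the name?

A: That single point yields a reaction energy in electronic energy between the minima at the two ends of the path at B3LYP/def2-SVP//B3LYP-D3(BJ)/def2-SVP in the gas phase that comes to 4.3 kcal/mol.

B: The remaining level?

A: There the two minima are separated by a reaction energy in electronic energy between the minima at the two ends of the path at ωB97M-V/def2-TZVP//B3LYP-D3(BJ)/def2-SVP in the gas phase that comes to 11.6 kcal/mol.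

B: Now the shifts of the barrier, in the same order of levels.

A: For the former of the two single-point levels, set against B3LYP-D3(BJ)/def2-SVP, B3LYP/def2-SVP//B3LYP-D3(BJ)/def2-SVP moves the barrier, counted from the minimum at the reactant end of the path, by 0.1 kcal/mol, which counts as about the same, both in electronic energy in the gas phase.

B: And the other one?

A: For this saddle point, set against B3LYP-D3(BJ)/def2-SVP, ωB97M-V/def2-TZVP//B3LYP-D3(BJ)/def2-SVP raises the barrier, counted from the minimum at the reactant end of the path, by 9.4 kcal/mol, both in electronic energy in the gas phase.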